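Bonds to make and break in `C/[N+:1]([CH2-:6])=[CH:9]\C#N.C1[CH:3]=[CH:5]1>>C[N:1]1[CH2:6][C@@H:5]2C[C@@H:3]2[C@H:9]1C#N`: C9-C3 forms, C6-C5 forms, and C3-C5 and N1-C9 each drop to a single bond. As drawn, from left to right, this step is a 1,3-dipolar cycloaddition of an azomethine ylide to an alkene.

The ylide partner is `C/[N+:1]([CH2-:6])=[CH:9]\C#N`. N1 carries the formal plus charge and a methyl group, and it has a double bond to C9. C6 is a methylene end with the formal minus charge, singly bonded to N1. C9 holds one hydrogen and the cyano group. So the reacting unit of this molecule is the three-atom chain C6, N1, C9, and its two outer atoms are the ones that pick up new bonds.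

The alkene partner is `C1[CH:3]=[CH:5]1`, a three-membered ring. C3 and C5 are the two ring carbons joined by the double bond, and each holds one hydrogen. The third ring atom is an unlabelled methylene carbon. Neither C3 nor C5 carries a substituent.

The pairing, as drawn: C9, with its cyano group, goes to C3, and the methylene end C6 goes to C5.

The product `C[N:1]1[CH2:6][C@@H:5]2C[C@@H:3]2[C@H:9]1C#N` has no formal charges. What is new in it is a five-membered ring made of N1, C6, C5, C3 and C9, fused to the three-membered ring along the C3-C5 bond. C3, C5 and C9 are drawn as stereocentres, and the methyl group stays on N1.

The transition state of this step has the exo shape.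

On geometries from B3LYP-D3(BJ)/def2-SVP throughout: electronic energies in the gas phase, with barriers from the complex of the two partners. The two molecules first bind to a complex that lies 6.2 kcal/mol below them at B3LYP-D3(BJ)/def2-SVP; the saddle point lies above that complex and 5.7 kcal/mol below the separated molecules: hence the barriers here count from the complex. Keep basis-set superposition in mind: with a double-zeta basis, partners that sit close use each other's basis functions, so the complex and the saddle point both come out a few kcal/mol too low relative to the separated molecules. From B3LYP-D3(BJ)/def2-SVP to B3LYP-D3(BJ)/def2-TZVP this step's barrier goes from 0.5 kcal/mol to 1.2 kcal/mol: by +0.7 kcal/mol. Over 308 steps of the class, computed alike, that change has a median of +1.4 kcal/mol; its middle eight tenths run from +0.8 kcal/mol to +1.9 kcal/mol: this step lies under the lower end of that span. In eight of ten or more of these steps the class's median, added to the barrier at B3LYP-D3(BJ)/def2-SVP, gave the barrier at B3LYP-D3(BJ)/def2-TZVP to within 0.6 kcal/mol: on a next step of the class computed alike allow for that much. For this step the sum is 1.9 kcal/mol and the barrier at B3LYP-D3(BJ)/def2-TZVP 1.2 kcal/mol: 0.7 kcal/mol apart, outside the allowance; taken as it is, the barrier at B3LYP-D3(BJ)/def2-SVP misses that at B3LYP-D3(BJ)/def2-TZVP by 0.7 kcal/mol; this step is itself among the 308 steps counted.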